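What does one group on a four-membered ring do to the barrier of that ring's opening? The two rings compared are `C[C@@:1]1([Si](C)(C)C)[CH:9]=[CH:4][O:7]1`, the trimethylsilyl member, and `C[C@@:1]1(C(F)F)[CH:9]=[CH:4][O:7]1`, the difluoromethyl member. Each ring is built from C1, C9, C4 and O7, with a double bond between C9 and C4, and each C1 carries a methyl group beside the group that varies. Nothing else differs between the two. The step in the trimethylsilyl member is `C[Si](C)(C)[C@:1]1(C)[CH:9]=[CH:4][O:7]1>>C[Si](C)(C)/[C:1](C)=[CH:9]\[CH:4]=[O:7]`, and the difluoromethyl member undergoes the same change of bonds, `C[C@@:1]1(C(F)F)[CH:9]=[CH:4][O:7]1>>C/[C:1](C(F)F)=[CH:9]/[CH:4]=[O:7]`. O7-C1 breaks. C4-C9 drops to a single bond. C9-C1 rises to a double bond, and O7-C4 rises to a double bond. The varied group stands directly on C1, an atom that gives up a bond in this step.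

Several questions are open at this point. Does the exchange of the group move the barrier, and by how much? Does the breaking bond reach a different length at the saddle point? Does the position of the saddle point on the path change? Does the step end at a different energy?

Throughout, energies are given in electronic energy at ωB97M-V/def2-TZVP//B3LYP-D3(BJ)/def2-SVP in the gas phase, unless something else is named, and a barrier is counted from the reactant at its lowest located minimum. In the calculation, going from the difluoromethyl member to the trimethylsilyl member lowers the barrier in electronic energy above the reactant at its lowest located minimum at ωB97M-V/def2-TZVP//B3LYP-D3(BJ)/def2-SVP in the gas phase by 4.7 kcal/mol, from 27.7 kcal/mol to 23.0 kcal/mol.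

Now the two saddle points, beginning at the site of the exchange. The group stands on C1. The bond to ask about next is O7-C1. What length does it reach in each member? O7-C1 at the transition state of the difluoromethyl member, 2.02 Å, and that bond at the transition state of the trimethylsilyl member, 2.03 Å, are about the same.

How far have the bonds changed overall at each saddle point? For this question, by bond order is meant the Wiberg bond order in the IAO basis, at B3LYP-D3(BJ)/def2-SVP. The computed answer is that the transition state is central in both members.

Where does the step end? Both rings open to a chain with a carbonyl end, `C/C(=C/C=O)[Si](C)(C)C` and `C/C(=C/C=O)C(F)F`. Between these two products and their rings, the reaction energy in electronic energy between the separate, relaxed molecules of the two sides at ωB97M-V/def2-TZVP//B3LYP-D3(BJ)/def2-SVP in the gas phase for the trimethylsilyl member, -23.1 kcal/mol, is lower than that for the difluoromethyl member, -19.4 kcal/mol.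

A second reading of the two barriers remains: the barrier in electronic energy above the reactant at its lowest located minimum at B3LYP-D3(BJ)/def2-SVP in the gas phase for the trimethylsilyl member, 20.1 kcal/mol, is lower than that for the difluoromethyl member, 24.8 kcal/mol.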